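`[H]/[N:2]=[CH:3]/[CH:9]=[C:8](/C)O[CH3:1]`

C8 carries a methyl group and an ether oxygen, and that oxygen bears the methyl carbon C1, one of whose hydrogens is named H1. C8 is doubly bonded to C9, C9 is joined to C3, and C3 is doubly bonded to the imine nitrogen N2, which holds a single hydrogen. The step as drawn is `[H]/[N:2]=[CH:3]/[CH:9]=[C:8](/C)O[CH3:1]>>C[C:8]1(/[CH:9]=[CH:3]\[NH2:2])O[CH2:1]1`. Two bonds form, C8-C1 and N2-H1, and C1-H1 breaks. In the same step N2-C3 drops to a single bond, C8-C9 drops to a single bond, and C9-C3 rises to a double bond. The oxygen, C8 and C1 then make up a three-membered ring, and N2 carries two hydrogens. The reacting atoms C1, H1, N2, C3, C9 and C8 form a ring of six atoms at the transition state.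

From these structures the forecaster reasoned that H1 would be costly to remove from a methyl carbon that it mistakenly took to be unactivated, though the oxygen next to that carbon in fact weakens its C-H bonds. It also expected the closure of the three-membered ring to sacrifice the conjugation of the chain. These costs were expected to fix the height of the barrier. The forecaster argued that the product should lie above the reactant, and it concluded that the transition state would be late. The forecaster reasoned that C1-H1 would have to stretch substantially before N2 could reach H1. It expected N2-H1 to form next and the closure at C8 to complete once C1 had lost its hydrogen. The forecaster concluded that the path would run in two stages, hydrogen migration and then ring closure.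

Barriers are counted from the minimum at the reactant end of the path; unless something else is named they are given in electronic energy, in the gas phase, at B3LYP-D3(BJ)/def2-SVP. Bond orders are Wiberg bond orders in the IAO basis and charges are IAO charges. The atoms to watch are H1, C1 and N2, and in the calculation at 25% of the stretch of the path in which the bonds change the electronic energy at B3LYP-D3(BJ)/def2-SVP in the gas phase is 47.2 kcal/mol above the minimum at the reactant end of the path, with C8-C1 at 2.14 Å (bond order 0.15), N2-H1 at 1.22 Å (0.51), C1-H1 at 1.54 Å (0.41).

Where does the transition state lie? The transition state lies at 47% of the stretch of the path in which the bonds change. The blind forecast that the transition state would be late holds: judged by how far the bond changes have come at the transition state, 70% on average (under 40% early, over 60% late), the transition state is late; the per cent of the stretch says where it lies on the way, which is another measure.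

The height of the climb comes out as a barrier in electronic energy above the minimum at the reactant end of the path at ωB97M-V/def2-TZVP//B3LYP-D3(BJ)/def2-SVP in the gas phase that comes to 54.3 kcal/mol. Beside it stands a barrier in electronic energy above the minimum at the reactant end of the path at B3LYP-D3(BJ)/def2-SVP in the gas phase that comes to 52.0 kcal/mol. The blind forecast of 49.0 kcal/mol for the barrier in electronic energy above the minimum at the reactant end of the path at B3LYP-D3(BJ)/def2-SVP in the gas phase was 3.0 kcal/mol too low.

Do C8-C1, N2-H1 and C1-H1 change together or one after the other? Along the path C8-C1 lags behind N2-H1, and along the path C8-C1 lags behind C1-H1. For the two bonds to H1, N2-H1 is half changed at 22% of the stretch of the path in which the bonds change, and C1-H1 is half changed at 23% of that stretch. The blind forecast that C1-H1 would change before N2-H1 along the path does not hold: along the path N2-H1 and C1-H1 change together. For the new ring bond, C8-C1 is half changed at 55% of the stretch of the path in which the bonds change. The blind forecast that the path would run in two stages does not hold: the path has a single stage.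

The bond to look at now is C8-C1, which closes the three-membered ring, and in the calculation at 94% of the stretch of the path in which the bonds change the electronic energy at B3LYP-D3(BJ)/def2-SVP in the gas phase is 38.1 kcal/mol above the minimum at the reactant end of the path, with C8-C1 at 1.76 Å (bond order 0.82), N2-H1 at 1.02 Å (0.87), C1-H1 at 2.01 Å (0.03). At 94% of that stretch the path is not yet at its end: the energy there lies 33.6 kcal/mol above the minimum at the product end of the path. The calculation gives a reaction energy of 4.5 kcal/mol in electronic energy between the minima at the two ends of the path at B3LYP-D3(BJ)/def2-SVP in the gas phase.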